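You start with what sits on the reacting atoms of `C[C:2](C)=[CH:6]O.[H]/[N:8]=[CH:3]\N>>C[C:2]1(C)[C@@H:6](O)[NH:8][C@H:3]1N`: two methyl groups on C2, a hydroxyl group and a hydrogen on C6, an amino group and a hydrogen on C3, and one hydrogen on N8. A class here gathers steps in which the same bonds change; in this step a carbon-carbon bond forms, a carbon-nitrogen bond forms, a carbon-carbon double bond becomes a single bond and a carbon-nitrogen double bond becomes a single bond; its fellow members are steps that start from two molecules, from a public data set, recomputed here. In the steps of one class the same bonds change and the same ones share an atom; the members have at most 10 non-hydrogen atoms. What are the two molecules? The left one is an enol, with its carbon-carbon double bond between C2 and C6. The right one is formamidine, in which C3 is joined by a double bond to N8 and by a single bond to the nitrogen of the amino group. Which atoms meet? C2 meets C3, and the new bond C2-C3 forms. C6 meets N8, and the new bond C6-N8 forms. In the same step, C2-C6 drops to a single bond and C3-N8 drops to a single bond. What do you have in the product? You have an azetidine, a saturated ring of four atoms. C2 now bears four carbons, C3 two nitrogens, a carbon and a hydrogen, and C6 an oxygen, a nitrogen, a carbon and a hydrogen. N8 bears two carbons and its hydrogen. The drawing also fixes the configuration at the two new stereocentres, C3 and C6. Barriers from the separated molecules, in electronic energy, in the gas phase, on geometries optimised at B3LYP-D3(BJ)/def2-SVP. Between B3LYP/def2-SVP and B3LYP-D3(BJ)/def2-SVP this step's barrier moves by -6.9 kcal/mol: from 57.9 kcal/mol to 51.0 kcal/mol. The 85 steps of its class computed alike show -7.2 kcal/mol in the median for that change, eight of ten between -8.4 kcal/mol and -5.9 kcal/mol: this step lies inside that span. The barrier at B3LYP/def2-SVP with the class's median added came within 1.3 kcal/mol of the barrier at B3LYP-D3(BJ)/def2-SVP in eight of ten or more of these steps: allow for as much on a next step of the class. Taken as it is, this step's barrier at B3LYP/def2-SVP misses the one at B3LYP-D3(BJ)/def2-SVP by 6.9 kcal/mol; adding the median gives 50.7 kcal/mol and leaves 0.3 kcal/mol: within the allowance. This step is itself among the 85 steps counted.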